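Look at the board with me, at the drawing behind the forecaster's first thought: `Fc1cc(F)cc([N+:5]#[C-:4])c1.CO[c:1]1[n:8][n:3][c:7](OC)[n:6][n:11]1>>CO[C@@:1]12/[C:4](=[N:5]\c3cc(F)cc(F)c3)[C@@:7](OC)([N:3]=[N:8]1)[N:6]=[N:11]2`. The step drawn here, read from left to right, is a [4+1] cycloaddition of an isocyanide to a 1,2,4,5-tetrazine. Partner A is `[C-:4]#[N+:5]c1cc(F)cc(F)c1`, which bears C4 and N5, and partner B is `CO[c:1]1[n:8][n:3][c:7](OC)[n:6][n:11]1`, which bears C1, N3, N6, C7, N8 and N11.

What do you make of a drawing like this? The forecaster thought of C4 as a one-atom component that would carry a lone pair and an empty orbital at once. Now read the rest off the structures yourself. Partner B is a ring of six atoms. C1 and C7 sit across that ring from each other, and each bears a methoxy group. Two bonds form, C4-C1 and C4-C7, so C4 ends up bridging the ring. In the product, N3-N8 and N11-N6 are drawn as double bonds, and N5 is an imine nitrogen on C4. Partner A has two fluorine atoms on its aryl ring.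

How should those two bonds come about? The forecaster reasoned that partner B would be an electron-poor acceptor. The main interaction should be donation from the lone pair of C4 into a low-lying ring orbital with large coefficients on C1 and C7. Back-donation from the ring into the empty orbital on C4 would complete the second bond.

And how high should the barrier be? The forecaster argued that the methoxy groups would push electron density into the ring and slow the attack. It reasoned that the fluorine atoms would make C4 a weaker donor. Both effects should push the barrier upward.

What about the shape of the transition state? The forecaster reasoned that a single bridging atom would prefer a slipped approach. Donation to one carbon should run ahead of back-donation to the other. The forecaster expected C4-C1 to be the more advanced bond and C4-C7 to lag behind. Bonding should be clearly under way while the ring stays largely intact. The forecaster judged that the transition state would sit in the middle of the path.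

Now you can turn to the calculation, and you need one convention for it: unless the sentence names something else, read every energy as electronic energy at ωB97M-V/def2-TZVP on geometries from B3LYP-D3(BJ)/def2-SVP in the gas phase and every barrier as measured from the separated molecules. The saddle point on this path has a single imaginary frequency of 230i cm-1. How high is the climb to it? The calculation arrives at a 21.8 kcal/mol barrier at ωB97M-V/def2-TZVP//B3LYP-D3(BJ)/def2-SVP in the gas phase, in electronic energy, above the separated molecules. The blind forecast of 20.0 kcal/mol for the barrier in electronic energy above the separated molecules at ωB97M-V/def2-TZVP//B3LYP-D3(BJ)/def2-SVP in the gas phase came out 1.8 kcal/mol too low, which counts as a hit. The step as a whole carries a 1.5 kcal/mol reaction energy at ωB97M-V/def2-TZVP//B3LYP-D3(BJ)/def2-SVP in the gas phase, in electronic energy, between the separate, relaxed molecules of the two sides.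

Next, take the two forming bonds one at a time. The optimised transition state has a C4-C1 distance of 1.97 Å at the transition state. The forecast of 2.05 Å for C4-C1 came out 0.08 Å too long, which counts as a hit. Across C4, the same structure has a C4-C7 distance of 1.96 Å. On that bond, the forecast of 2.35 Å for C4-C7 came out 0.39 Å too long. For scale, the path shows a C4-C1 distance of 1.57 Å at the product end of the path and a C4-C7 distance of 1.57 Å.

How far has the bonding come at the saddle point? You need the scheme for that question: the charges are IAO charges and the bond orders are of Wiberg's kind, in the IAO basis, at B3LYP-D3(BJ)/def2-SVP. The computed structure shows a C4-C1 bond order of 0.41 at the transition state and a C4-C7 bond order of 0.42. Within the ring, the nitrogen pairs carry an N11-N6 bond order of 1.65 and an N3-N8 bond order of 1.56. Beside them stands a C4-N5 bond order of 2.37. The two forming bonds have made 49% of their change in bond order on average, and the path has a synchronicity of 0.99 at the transition state.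

So where on the path does this saddle point sit? The blind forecast that the transition state would be central holds: this is a central transition state.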